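Problem. Take the fragmentation `C=[CH:6][CH2:9][C:5](C)=[C:7](N)[NH2:3]>>[H]/[N:3]=[C:7](\N)[C:5](C)=[CH2:9].C=[CH2:6]`. How high is the barrier, and what kind of transition state does the saddle point represent? The RGD1 data set reports no path followed from this saddle point at a DFT level; it assigned the saddle point to this reaction with a trained classifier. The saddle point and the energies are the set's: electronic energies at B3LYP-D3/TZVP in the gas phase, each side as the set optimised it, each molecule on its own. Ours, at B3LYP-D3(BJ)/def2-SVP on the set's geometries, are the bond orders (Wiberg, IAO basis) and the IAO charges.

Solution. What do the drawings alone fix? In the reactant H3 sits on N3, and C9 links C5 to the vinyl carbon C6. In the products the former H3 sits on C6, which belongs to ethene. C6-H3 forms, while N3-H3 breaks and C9-C6 breaks. Around them C7-N3 rises to a double bond, C7-C5 drops to a single bond, and C9-C5 rises to a double bond. The reacting atoms H3, N3, C7, C5, C9 and C6 form a ring of six at the transition state.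

What would one say before seeing any number? The forecaster reasoned that the hydrogen goes to the very carbon that gives up its bond to C9. It reasoned that this carbon-carbon bond is strong and that the vinyl carbon offers no good acceptor orbital, so it expected a barrier above that of an ordinary retro-ene step. The forecaster pictured C9-C6 as much stretched, since the vinyl group should need carbanion-like character to take the proton. It expected N3-H3 to be clearly stretched but not broken, since it thought the bond strong and the released acceptor very basic.

How high is the climb? The calculation gives a barrier of 55.3 kcal/mol above the reactant. The blind forecast of 82.0 kcal/mol for the barrier was 26.7 kcal/mol too high. The two sides differ by a reaction energy of 11.1 kcal/mol, and the way back has a 44.1 kcal/mol reverse barrier above the separate products.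

What must be known about the geometry? The optimised saddle point has 1.32 Å for C6-H3 and 1.36 Å for N3-H3 and 1.98 Å for C9-C6 at the transition state. For the bond to nitrogen, the forecast of 1.25 Å for N3-H3 was 0.11 Å too short, which counts as a hit. The carbon-carbon bond: the forecast of 2.10 Å for C9-C6 was 0.12 Å too long, which counts as a hit.

How far has each bond changed? In bond orders, on average the three forming and breaking bonds stand at 52% of their change in bond order, and C6-H3, N3-H3 and C9-C6 are about equally far along at the transition state.

The answer: a barrier of 55.3 kcal/mol above the reactant at B3LYP-D3/TZVP; a central transition state.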